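A: The forecaster could see the drawn reactant `[CH2:1]=[CH:5][CH:6](N)C[C:2](C)=[O:7]`, the two products `CC1(O)CC1N` and `C#C`, and the list of bonds that change. It saw no energy, no length and no geometry from the calculation.

B: What do the structures alone say?

A: H1 sits on the terminal vinyl carbon C1. The C1-H1 bond breaks and the O7-H1 bond forms on the carbonyl oxygen. The C6-C5 bond breaks, which sets C5 and C1 free as the two-carbon product. The C6-C2 bond forms, and with the methylene group between C6 and C2 a ring of three carbons closes. C6 bears the amino group; C2 bears the methyl group and the new hydroxyl group. The reacting atoms make a ring of six.

B: How did the forecaster get from there to a barrier?

A: The forecaster reasoned that a vinyl position should give up its hydrogen reluctantly, since that bond to hydrogen was thought to be strong. It reasoned that the hydrogen would have to cross the six-atom ring while the carbon skeleton contracts. The forecaster judged that the amino group might help somewhat at C6 as its bond to C5 stretches. From this it expected a barrier above those of ordinary pericyclic steps.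

B: And the look of the saddle point?

A: The forecaster expected the small ring and the alkyne to be costly, so that the step should be uphill. It inferred that the transition state should then resemble the products. For the lengths, it expected the forming carbon-carbon distance to be the shorter of the two and the breaking one the longer.

B: Now the calculation. Is it a single event?

A: The calculation says that the path runs in one stage. The saddle point shows lengths of 1.90 Å for C6-C2 and 1.15 Å for O7-H1 and 2.30 Å for C6-C5 and 1.44 Å for C1-H1 at the transition state.

B: What moves in the imaginary mode?

A: The calculation gives a single imaginary frequency of 1041i cm-1. In it, of the stretching of the four forming and breaking bonds in the imaginary mode, C1-H1 makes up 53%, and of the stretching of the four forming and breaking bonds in the imaginary mode, O7-H1 makes up 44%.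

B: How far have the bonds changed? Say what you count in.

A: A word on the measure: bond orders are Wiberg bond orders in the IAO basis and charges are IAO charges, at B3LYP-D3(BJ)/def2-SVP. By that measure, on average the four forming and breaking bonds stand at 60% of their change in bond order at the transition state. For the hydrogen, C1-H1 and O7-H1 are about equally far along at the transition state.

B: Then the energies, with the convention.

A: The convention is this: barriers are counted from the minimum at the reactant end of the path; unless something else is named they are given in electronic energy, in the gas phase, at ωB97M-V/def2-TZVP//B3LYP-D3(BJ)/def2-SVP. The calculation gives a barrier of 99.0 kcal/mol in electronic energy above the minimum at the reactant end of the path at ωB97M-V/def2-TZVP//B3LYP-D3(BJ)/def2-SVP in the gas phase. Across the step it gives a reaction energy of 55.1 kcal/mol in electronic energy between the minima at the two ends of the path at ωB97M-V/def2-TZVP//B3LYP-D3(BJ)/def2-SVP in the gas phase.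

B: Item by item, then. The barrier?

A: On the barrier: the blind forecast of 85.0 kcal/mol for the barrier in electronic energy above the minimum at the reactant end of the path at ωB97M-V/def2-TZVP//B3LYP-D3(BJ)/def2-SVP in the gas phase came out 14.0 kcal/mol too low.

B: The position of the transition state?

A: On the position: the blind forecast that the transition state would be late holds: this is a late transition state.

B: The two carbon-carbon distances?

A: On the forming bond: the blind forecast of 2.05 Å for C6-C2 at the transition state came out 0.15 Å too long, which counts as a hit. On the breaking bond: the forecast of 2.15 Å for C6-C5 came out 0.15 Å too short, which counts as a hit.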